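The groups next to the reacting atoms can be read straight off the drawing: `CC/[N:5]=[C:8](\C)[CH-:1][N+:6]#[C:3]C>>CC[n:5]1[c:3](C)[n:6][cH:1][c:8]1C`. The step drawn here, read from left to right, is a ring closure of a C-imidoyl nitrile ylide to an imidazole. The reactant is an open chain with a formal charge on each of two neighbouring atoms. N5 carries an ethyl group and is double-bonded to C8. C8 carries a methyl group and a single bond to C1. C1 bears one hydrogen and the formal negative charge, and it is joined to N6. N6 bears the formal positive charge and is triple-bonded to C3, and C3 carries the second methyl group at the end of the chain. Read along the chain, the atoms run N5, C8, C1, N6, C3, so the two ends of this five-atom stretch are N5 and C3. N5 has the ethyl group, C3 has a methyl group, and neither end holds a hydrogen.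

The one bond that forms joins those two ends: C3-N5, a new bond between the nitrogen with the ethyl group and the carbon with the methyl group. No bond breaks. The rest of the change lies in bonds already there. C8-N5 drops to a single bond. C3-N6 changes from the triple bond of the reactant to a double bond. C1-C8 rises to a double bond.

The product is a neutral five-membered ring, and both formal charges are gone. N5 keeps its ethyl group and now stands in the ring beside C3, which keeps its methyl group between the two ring nitrogens.

Electronic energies in the gas phase, barriers from the reactant at its lowest located minimum; both levels on geometries from B3LYP-D3(BJ)/def2-SVP. At M06-2X/def2-TZVP this step's barrier is 2.4 kcal/mol, at ωB97M-V/def2-TZVP 0.7 kcal/mol: a move by -1.7 kcal/mol. Over 42 steps of the class, computed alike, that change has a median of -1.4 kcal/mol; its middle eight tenths run from -1.8 kcal/mol to +0.9 kcal/mol: this step lies inside that span. In eight of ten or more of these steps the class's median, added to the barrier at M06-2X/def2-TZVP, gave the barrier at ωB97M-V/def2-TZVP to within 2.3 kcal/mol: on a next step of the class computed alike allow for that much. For this step too the sum came within the allowance: 1.0 kcal/mol, 0.3 kcal/mol from its barrier at ωB97M-V/def2-TZVP; taken as it is, the barrier at M06-2X/def2-TZVP misses that at ωB97M-V/def2-TZVP by 1.7 kcal/mol; this step is itself among the 42 steps counted.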